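What must be known before a barrier can be trusted? Begin with the drawing: `[CH3:3][OH:8].C/[N:2]=[CH:7]/CC1CCC1>>[CH2:3]=[O:8].C[NH:2][CH2:7]CC1CCC1`. In the smaller molecule, the carbon C3 carries the oxygen O8 and three hydrogens, among them H3, and O8 carries H8. In the larger one, N2 carries a methyl group and is double-bonded to C7. C7 carries one hydrogen and a methylene group, and that methylene group leads on to a four-membered carbon ring.

The step drawn here, read from left to right, is an uncatalysed transfer of two hydrogens from an alcohol to an imine.

What has to change? The drawing answers this much: H3-C7 and H8-N2 form, while H3-C3 and O8-H8 break. C3-O8 rises to a double bond, and C7-N2 drops to a single bond. The drawing stops there, and a sceptic has further questions. How high is the saddle point between the two sides? Counted from where, in which kind of energy, and by which method? Is "the barrier" one number at all, or does the same saddle point carry several?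

The terms have to be fixed before any figure means something. Energies are given in electronic energy at ωB97M-V/def2-TZVP//B3LYP-D3(BJ)/def2-SVP in the gas phase, unless something else is named, and a barrier is counted from the separated molecules. For this step, the calculation finds a barrier in electronic energy above the separated molecules at ωB97M-V/def2-TZVP//B3LYP-D3(BJ)/def2-SVP in the gas phase that comes to 29.6 kcal/mol.

What happens to that figure when the structures stay the same and the method changes? Keeping the structures of the saddle point and of the minima on both sides as B3LYP-D3(BJ)/def2-SVP gave them, the barrier in electronic energy above the separated molecules in the gas phase is 18.9 kcal/mol at B3LYP-D3(BJ)/def2-SVP, 27.1 kcal/mol at B3LYP/6-31G(d), 24.6 kcal/mol at B3LYP-D3(BJ)/def2-TZVP, 23.0 kcal/mol at ωB97X-D/def2-SVP and 29.6 kcal/mol at ωB97M-V/def2-TZVP.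

How far does each alternative stand from the method that supplied the structures? Each has to be checked on its own. Set against B3LYP-D3(BJ)/def2-SVP, B3LYP/6-31G(d)//B3LYP-D3(BJ)/def2-SVP raises the barrier, counted from the separated molecules, by 8.2 kcal/mol, both in electronic energy in the gas phase. Next, set against B3LYP-D3(BJ)/def2-SVP, B3LYP-D3(BJ)/def2-TZVP//B3LYP-D3(BJ)/def2-SVP raises the barrier, counted from the separated molecules, by 5.7 kcal/mol, both in electronic energy in the gas phase. The third comparison is this: set against B3LYP-D3(BJ)/def2-SVP, ωB97X-D/def2-SVP//B3LYP-D3(BJ)/def2-SVP raises the barrier, counted from the separated molecules, by 4.1 kcal/mol, both in electronic energy in the gas phase.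

A barrier still leaves one question open: where does the step lead?

The step has a reaction energy of 8.6 kcal/mol in electronic energy between the minima at the two ends of the path at B3LYP-D3(BJ)/def2-SVP in the gas phase.

The path shows a reaction energy of 8.0 kcal/mol in electronic energy between the minima at the two ends of the path at ωB97M-V/def2-TZVP//B3LYP-D3(BJ)/def2-SVP in the gas phase.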